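Look at the two structures with me, with nothing else at hand. The reactant is `C[CH:8]([CH:4]=O)/[C:1](N)=[CH:9]\N` and the product is `C/[CH:8]=[C:1](/N)[CH:9](N)[CH:4]=O`. The forecaster thought at once of a formyl group moving from one end of a three-carbon unit to the other. You can read the changes off the drawings. C8-C4 breaks. C4-C9 forms. C8-C1 rises to a double bond. C1-C9 drops to a single bond. The carbon that travels is C4, the formyl carbon, and the atoms it travels across are C8, C1 and C9. Amino groups stand on C1 and on C9, and a methyl group stands on C8.

What would such a shift cost? The forecaster reasoned that in a plain hydrocarbon the price would be very high, since the migrating group would have to be almost detached at the midpoint. It reasoned that the two amino groups should change the character of the step. The forecaster pictured the three-carbon unit as a cation and mistakenly took it to be fed by both nitrogen lone pairs, though in an allyl cation only a nitrogen on an end carbon, here C9, can share the charge by resonance. The forecaster pictured the formyl group as an anion-like fragment, with the oxygen expected to take up much of the negative charge. To the forecaster the crossing point should be a weakly bound ion pair, and that should bring the barrier beneath what a neutral shift would demand. The forecaster thought that a gas-phase setting would offer no support for separated charge, so it expected part of the cost to remain.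

And the geometry? The forecaster argued that C4 should be about equally distant from C8 and C9 at the crossing. It expected both partial bonds to be long, with the forming one guessed marginally the longer. The forecaster reasoned that the step should be close to thermoneutral, so it expected the transition state in the middle of the path.

Now to the calculation, beginning with the shape of things at the saddle point. The reacting atoms C4, C8, C1 and C9 form a ring of four atoms there, and the optimised structure has a single imaginary frequency of 627i cm-1. How long is the new bond at that point? The optimised saddle point shows a C4-C9 distance of 1.91 Å at the transition state, and you can set this against a C4-C9 distance of 1.53 Å at the product end of the path. The blind forecast of 2.15 Å for C4-C9 at the transition state came out 0.24 Å too long.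

Turn then to the bond that C4 gives up. It starts from a C8-C4 distance of 1.52 Å at the reactant end of the path, and at the saddle point you find a C8-C4 distance of 1.92 Å at the transition state. On this length, the forecast of 2.10 Å for C8-C4 came out 0.18 Å too long.

How far have the bonds come in electronic terms? One convention is needed before you can ask that: by bond order is meant the Wiberg bond order in the IAO basis, by charge the IAO charge, at B3LYP-D3(BJ)/def2-SVP. With that settled, the saddle point carries a bond order of 0.51 for C4-C9 at the transition state and a bond order of 0.51 for C8-C4. The two bonds of the carbon frame can be read in the same way, with a bond order of 1.18 for C8-C1 and a bond order of 1.15 for C1-C9. Expressed as progress, C4-C9 has made 53% of its change in bond order, and C8-C4 has made 48% of its change in bond order. On average the two forming and breaking bonds stand at 50% of their change in bond order. Following the path from end to end, the path has a single stage, and along the path C4-C9 and C8-C4 change together. Where does that leave the saddle point on the path? The blind forecast that the transition state would be central holds: the saddle point is central.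

The energy is what remains, and it too needs its convention: energies are given in electronic energy at ωB97M-V/def2-TZVP//B3LYP-D3(BJ)/def2-SVP in the gas phase, unless something else is named, and a barrier is counted from the minimum at the reactant end of the path. What separates the two ends? You get a reaction energy in electronic energy between the minima at the two ends of the path at ωB97M-V/def2-TZVP//B3LYP-D3(BJ)/def2-SVP in the gas phase that comes to 1.0 kcal/mol. How high is the climb between them? Two other functionals can be heard before the reference one. One yields a 44.7 kcal/mol barrier in electronic energy above the minimum at the reactant end of the path at B3LYP-D3(BJ)/def2-SVP in the gas phase. Another yields a 44.5 kcal/mol barrier in electronic energy above the minimum at the reactant end of the path at M06-2X/def2-TZVP//B3LYP-D3(BJ)/def2-SVP in the gas phase. The reference treatment comes to a 46.0 kcal/mol barrier in electronic energy above the minimum at the reactant end of the path at ωB97M-V/def2-TZVP//B3LYP-D3(BJ)/def2-SVP in the gas phase. As to that height, the blind forecast of 36.0 kcal/mol for the barrier in electronic energy above the minimum at the reactant end of the path at ωB97M-V/def2-TZVP//B3LYP-D3(BJ)/def2-SVP in the gas phase came out 10.0 kcal/mol too low.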